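`[H]/N=C(/N)[CH:5](N)[C:3]#[N:6]`

The question is what barrier the calculation finds for this step by each of two methods on one set of geometries, where that result stands among the steps of its class, and what to allow for on a next step of the class. The reacting carbon C5 carries a hydrogen, an amino group and an amidine carbon beside the cyano carbon C3, as drawn in `[H]/N=C(/N)[CH:5](N)[C:3]#[N:6]>>[H]/N=C(/N)[CH:5](N)[N+:6]#[C-:3]`. A carbon-nitrogen bond forms and a carbon-carbon bond breaks: this pattern the step shares with the other members of its class, steps that start from one molecule, all from two public data sets, all recomputed alike. For the class it counts which bonds change and which of them share an atom, nothing else in the molecule; no member has more than 10 non-hydrogen atoms.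

The reactant is a neutral open-chain nitrile, and C5 is a saturated carbon with four different substituents. The cyano group is attached through C3, which is triple-bonded to the terminal nitrogen N6 and has no other neighbour. One molecule goes in and one comes out, with the same atoms on both sides, and the change is a shift in the point of attachment of that group. C5-C3 breaks and C5-N6 forms, and both are single bonds at C5. The product is an isocyanide: C5 now bears N6, N6 carries a formal positive charge, and C3, now the terminal atom, carries a formal negative charge.

Counted from the minimum at the reactant end of the path: electronic energies, gas phase, geometries from B3LYP-D3(BJ)/def2-SVP throughout. 49.0 kcal/mol at B3LYP-D3(BJ)/def2-SVP, 48.4 kcal/mol at ωB97M-V/def2-TZVP: this step's barrier moves by -0.6 kcal/mol between the two. That move has a median of -1.9 kcal/mol in its class (297 steps computed alike) and runs from -5.2 kcal/mol to +5.7 kcal/mol in eight of ten: this step lies inside that span. The class's median move, -1.9 kcal/mol, is smaller than the allowance, so it is the allowance that counts; what carries over to a next step computed alike is the barrier at B3LYP-D3(BJ)/def2-SVP plus the class's median, with an allowance of 7.6 kcal/mol, as an estimate of the barrier at ωB97M-V/def2-TZVP: in the class itself that held for eight of ten or more of the steps. Taken as it is, this step's barrier at B3LYP-D3(BJ)/def2-SVP misses the one at ωB97M-V/def2-TZVP by 0.6 kcal/mol; the sum with the median, 47.1 kcal/mol, is 1.3 kcal/mol off, within the allowance; here the barrier at B3LYP-D3(BJ)/def2-SVP taken as it is lies nearer than the sum. The 297 steps counted include this step.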